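`CC(=O)O[C@@H]1C[C@@:7]2(C)[N:3]=[CH:5][C@@H:9]1[N:6]=[N:4]2`

The bonds to look at are C7-N4 and N6-C9, in this reaction: `CC(=O)O[C@@H]1C[C@@:7]2(C)[N:3]=[CH:5][C@@H:9]1[N:6]=[N:4]2>>CC(=O)O[C@@H]1C[C:7](C)=[N:3][CH:5]=[CH:9]1.[N:6]#[N:4]`. The step drawn here, read from left to right, is a retro-Diels-Alder loss of dinitrogen from the bicyclic adduct of an azine and an alkene.

The left side is a single molecule, with C7 and C9 as the two bridgeheads of the bicycle. Three bridges join them: N3 and C5, doubly bonded to each other; N4 and N6, also doubly bonded; and a two-carbon bridge made of a methylene group and a carbon that carries an acetoxy group. C7 carries a methyl group and is bonded to the methylene. C9 carries one hydrogen and is bonded to the acetoxy-bearing carbon. C5 also carries one hydrogen.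

On the right stand two molecules. C7-N4 and N6-C9 both break, and N4 and N6 leave as dinitrogen. N4-N6, drawn double in the adduct, rises to a triple bond. No new bond joins two atoms that were apart on the left. The other product is a six-membered ring with one nitrogen in it. C7-N3 rises to a double bond, C5-N3 drops to a single bond, and C9-C5 rises to a double bond.

The geometries come from B3LYP-D3(BJ)/def2-SVP and stay the same at both levels; all energies are electronic energies in the gas phase; by reaction energy is meant the difference between the separate, relaxed molecules of the two sides. At M06-2X/def2-TZVP this step's reaction energy is -38.0 kcal/mol; at ωB97M-V/def2-TZVP it is -36.1 kcal/mol; the shift is +1.9 kcal/mol. In this class, with 538 steps counted, the same change of level shifts the reaction energy by +2.1 kcal/mol in the median, by +1.8 kcal/mol to +2.5 kcal/mol in eight of ten; among those counted, this step lies inside that span. Given a further step of the class, add 2.1 kcal/mol to its reaction energy at M06-2X/def2-TZVP to estimate the one at ωB97M-V/def2-TZVP, with a margin of 0.4 kcal/mol (how far the span above reaches from its median); it is the shift's spread that the margin measures: how near either level comes to the true value is another matter. This step by the rule: -38.0 kcal/mol plus 2.1 kcal/mol comes to -35.9 kcal/mol, where ωB97M-V/def2-TZVP gives -36.1 kcal/mol, 0.2 kcal/mol away, inside the margin.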